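`[BH3-:8][NH3+:1].COC[C:9](c1ccccc1)=[O:7]>>[BH2:8][NH2:1].COC[C@@H:9](c1ccccc1)[OH:7]`

`[BH3-:8][NH3+:1].c1ccc([C:9](C2CC2)=[O:7])cc1>>[BH2:8][NH2:1].c1ccc([C@@H:9](C2CC2)[OH:7])cc1`

As drawn, from left to right, either reaction is a transfer of two hydrogens from an amine borane to a carbonyl group.

Same in both reactions: the amine borane, with N1 bonded to B8, H1 on N1 and H8 on B8, and a ketone whose carbonyl atoms are C9 and O7, with a phenyl ring on C9. The reacting bonds are shared as well. H1-N1 breaks and H1-O7 forms, so the hydrogen from nitrogen ends up on the oxygen. B8-H8 breaks and H8-C9 forms, so the hydrogen from boron ends up on the carbonyl carbon. C9-O7 drops to a single bond. What differs is the other substituent on the ketone, and it sits directly on C9, an atom that takes on a new bond. In the methoxymethyl member, that substituent is a methylene group attached to C9 and carrying a methoxy group. In the cyclopropyl member, it is a three-membered carbon ring, attached through one of its ring carbons. Products: both reactions give the same boron-nitrogen compound, with two hydrogens left on each of B8 and N1. Each also gives a secondary alcohol, where C9 bears the former H8, the hydroxyl group made of O7 and the former H1, the phenyl ring and the member's own group.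

The numbers compared are electronic energies in the gas phase; no structure is optimised anew for either level: the geometries are those of B3LYP-D3(BJ)/def2-SVP; the zero of both barriers is the separated molecules; which barrier is the lower is said only for gaps over 1.0 kcal/mol.

At M06-2X/def2-TZVP the barrier is 5.3 kcal/mol for the methoxymethyl member and 6.9 kcal/mol for the cyclopropyl member; the gap is 1.6 kcal/mol, and the lower barrier is the methoxymethyl member's.

The methoxymethyl member's barrier stands at 6.9 kcal/mol and the cyclopropyl member's at 8.7 kcal/mol at ωB97M-V/def2-TZVP; the methoxymethyl member's is the lower by 1.8 kcal/mol.

With the change of level the methoxymethyl member's barrier moves by +1.6 kcal/mol and the cyclopropyl member's by +1.8 kcal/mol: the gap (the cyclopropyl member's barrier less the methoxymethyl member's) goes from +1.6 kcal/mol to +1.8 kcal/mol and so moves by 0.2 kcal/mol.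

Across 85 counted pairs of 88 reactions in this class, a gap moves by 0.2 kcal/mol in the median where a barrier moves by 1.9 kcal/mol (sizes alone), and by 0.3 kcal/mol or less in eight pairs of ten; among the 49 pairs with a called gap at M06-2X/def2-TZVP the order is the same at ωB97M-V/def2-TZVP for 48, the other way round for none and too close to call for 1; this pair is among those counted.

Turning to a further pair of the class, take the gap at M06-2X/def2-TZVP as the estimate of the gap at ωB97M-V/def2-TZVP, usually to within 0.3 kcal/mol; a barrier by itself moves by 1.9 kcal/mol in the median, at least twice as far as a gap (0.2 kcal/mol); what is counted is how the change of level carries through a pair, not the error of either level.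

With 0.2 kcal/mol, the move of this pair's gap lies within the 0.3 kcal/mol that eight of ten keep; and the order stands: the lower barrier is the methoxymethyl member's at M06-2X/def2-TZVP and at ωB97M-V/def2-TZVP.

How often such an estimate holds was counted on some computed cases of the class; for further cases it may hold less often.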